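Let us look at the groups around the reacting atoms in `C=C/[CH:8]=[N+:9](/C)[O-:5].CO/[CH:7]=[CH:1]/C#N>>C=C[C@H:8]1[N:9](C)[O:5][C@@H:1](C#N)[C@@H:7]1OC`. On the left partner, C8 carries a vinyl group and a double bond to N9, and N9 bears a methyl group and O5, with a formal plus on N9 and a formal minus on O5. On the right partner, C7 carries a methoxy group, C1 carries a cyano group, and a double bond joins the two carbons. Now we trace the arrows. Two bonds form, C8-C7 and O5-C1. C8-N9 drops to a single bond, and so does C7-C1. The product carries a ring of five atoms.

The step drawn here, read from left to right, is a 1,3-dipolar cycloaddition of a nitrone to an alkene.

What should we look for from the structures alone? One would expect the vinyl group on C8 to give up its conjugation with the dipole on the way to the ring. The forecaster reasoned that the alkene would sacrifice the conjugation between its methoxy and cyano groups as well, and that this would raise the barrier. The forecaster reasoned that trigonal centres would become tetrahedral, and that the step should therefore run downhill. The forecaster judged that the two conjugation losses would temper the energy released.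

Before any number, one convention: the setting, unless another is named: electronic energy, ωB97M-V/def2-TZVP//B3LYP-D3(BJ)/def2-SVP, the gas phase, with a barrier measured from the separated molecules. The climb to the saddle point comes out as a 19.7 kcal/mol barrier in electronic energy above the separated molecules at ωB97M-V/def2-TZVP//B3LYP-D3(BJ)/def2-SVP in the gas phase. On the height of that climb, the blind forecast of 16.0 kcal/mol for the barrier in electronic energy above the separated molecules at ωB97M-V/def2-TZVP//B3LYP-D3(BJ)/def2-SVP in the gas phase was 3.7 kcal/mol too low.

Now, from where do we count? The two partners can also start as a complex, and from that zero the calculation has a 23.6 kcal/mol barrier in electronic energy above the complex of the two partners at ωB97M-V/def2-TZVP//B3LYP-D3(BJ)/def2-SVP in the gas phase. Counted from the complex of the two partners the barrier in electronic energy at B3LYP-D3(BJ)/def2-SVP in the gas phase is 5.9 kcal/mol higher than counted from the separated molecules. One caution: in a basis of this size each partner borrows the other's basis functions once the two are close, which lowers the complex and the transition state by a few kcal/mol against the separated molecules (basis-set superposition).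

Next we keep the geometries as they stand and change only the level. With the saddle point and the minima on both sides kept as optimised at B3LYP-D3(BJ)/def2-SVP, the barrier in electronic energy above the separated molecules in the gas phase comes to 15.9 kcal/mol at B3LYP-D3(BJ)/def2-SVP, 15.3 kcal/mol at B3LYP-D3(BJ)/6-31G(d), 19.0 kcal/mol at M06-2X/6-311+G(d,p) and 19.7 kcal/mol at ωB97M-V/def2-TZVP. Taking the shifts in turn, from B3LYP-D3(BJ)/def2-SVP to B3LYP-D3(BJ)/6-31G(d)//B3LYP-D3(BJ)/def2-SVP the barrier, counted from the separated molecules, moves by 0.6 kcal/mol: the two values count as about the same; both barriers are in electronic energy in the gas phase. From B3LYP-D3(BJ)/def2-SVP to M06-2X/6-311+G(d,p)//B3LYP-D3(BJ)/def2-SVP the barrier, counted from the separated molecules, rises by 3.1 kcal/mol; both barriers are in electronic energy in the gas phase.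

Where does the step lead? We get a reaction energy that comes to -21.3 kcal/mol in electronic energy between the separate, relaxed molecules of the two sides at ωB97M-V/def2-TZVP//B3LYP-D3(BJ)/def2-SVP in the gas phase. As for the overall energy change, the blind forecast of -21.0 kcal/mol for the reaction energy in electronic energy between the separate, relaxed molecules of the two sides at ωB97M-V/def2-TZVP//B3LYP-D3(BJ)/def2-SVP in the gas phase was 0.3 kcal/mol too high, which counts as a hit. We then write down a reaction energy that comes to -14.1 kcal/mol in electronic energy between the minima at the two ends of the path at ωB97M-V/def2-TZVP//B3LYP-D3(BJ)/def2-SVP in the gas phase. We close on a reaction energy that comes to -3.8 kcal/mol in electronic energy between the minima at the two ends of the path at B3LYP-D3(BJ)/def2-SVP in the gas phase.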